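The reactant `Oc1ccc([C:2]([S:8][CH2:1][CH:3]=[CH2:6])=[CH2:9])cc1` carries three things on C2: the ring with its para hydroxyl group, the methylene end C9, and the sulfur S8. On S8 hangs an allyl chain that runs from C1 through C3 to C6.

Which bonds must change to reach `Oc1ccc([C:2](=[S:8])[CH2:9][CH2:6][CH:3]=[CH2:1])cc1`? C9-C6 forms and S8-C1 breaks. C2-S8 rises to a double bond and C9-C2 drops to a single bond. In the allyl part C1-C3 rises to a double bond and C3-C6 drops to a single bond. The reacting atoms form a ring of six atoms at the transition state, in a chair shape.

How high would the climb be, judged from the structures alone? The forecaster reasoned that the bond from sulfur to carbon is long and weak compared with the bond in an oxygen analogue, so that breaking it should start at lower cost. It thought the aryl group would stabilise reactant and transition state mildly alike, and that the hydroxyl group should change next to nothing. The barrier was therefore expected somewhat under that of oxygen systems.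

And the reaction energy? The forecaster argued that trading the carbon-sulfur single bond for a carbon-carbon single bond should pay. It reasoned that trading the carbon-carbon double bond for a thiocarbonyl should cost, because its pi bond was thought to be weak. Conjugation with the aryl ring would return some of that cost, and the product was expected to lie slightly below the reactant.

Now a convention is needed: barriers are counted from the reactant at its lowest located minimum; unless something else is named they are given in electronic energy, in the gas phase, at ωB97M-V/def2-TZVP//B3LYP-D3(BJ)/def2-SVP. For the chair saddle point the calculation finds a 25.8 kcal/mol barrier in electronic energy above the reactant at its lowest located minimum at ωB97M-V/def2-TZVP//B3LYP-D3(BJ)/def2-SVP in the gas phase. On the height of the climb, the blind forecast of 27.0 kcal/mol for the barrier in electronic energy above the reactant at its lowest located minimum at ωB97M-V/def2-TZVP//B3LYP-D3(BJ)/def2-SVP in the gas phase was 1.2 kcal/mol too high, which counts as a hit. The blind forecast of -5.0 kcal/mol for the reaction energy in electronic energy between the separate, relaxed molecules of the two sides at ωB97M-V/def2-TZVP//B3LYP-D3(BJ)/def2-SVP in the gas phase was 1.5 kcal/mol too low, which counts as a hit.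

What does the kind of energy do to this number? With vibrations included, going from electronic energy to electronic energy with zero-point energy at B3LYP-D3(BJ)/def2-SVP in the gas phase moves the barrier, counted from the reactant at its lowest located minimum, by 0.0 kcal/mol, which counts as about the same. One kind further stands a 25.1 kcal/mol barrier in enthalpy above the reactant at its lowest located minimum at ωB97M-V/def2-TZVP//B3LYP-D3(BJ)/def2-SVP in the gas phase. The harmonic treatment yields a 26.7 kcal/mol barrier in free energy (harmonic, 1 atm) above the reactant at its lowest located minimum at ωB97M-V/def2-TZVP//B3LYP-D3(BJ)/def2-SVP in the gas phase.

The standard state of a free energy for dissolved species fixes the concentration to which each species is referred, one mole per litre by convention, where the gas convention fixes a pressure. With low modes treated after Grimme and that standard state, the step has a 26.5 kcal/mol barrier in free energy (low modes after Grimme, 1 M) above the reactant at its lowest located minimum at ωB97M-V/def2-TZVP//B3LYP-D3(BJ)/def2-SVP in the gas phase.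

From where else can the count start? Following the path back from the saddle point leads to a 25.8 kcal/mol barrier in electronic energy above the minimum at the reactant end of the path at ωB97M-V/def2-TZVP//B3LYP-D3(BJ)/def2-SVP in the gas phase.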